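Reading the drawing `C[C:2]([CH-:7][N+:6](c1cccnc1)=[CH2:3])=[C:8](C)[CH3:1]>>C/[C:2](=[CH:7]/[N:6](c1cccnc1)[CH3:3])[C:8](C)=[CH2:1]` for what sits at the reacting atoms: C3 is a methylene end, double-bonded to N6, and C1 is a methyl group on C8, which carries a second methyl group. N6 also bears C7 and a pyridine ring, attached through a ring carbon.

As drawn, from left to right, this step is a [1,6] shift of hydrogen from a methyl group, cis to the dipole on the far carbon of the vinyl group, to the methylene end of a vinyl azomethine ylide, giving an N-methyl-1-aminodiene.

The left side is the ylide: N6 has the formal plus charge, and C7, with one hydrogen, has the formal minus charge and links N6 to C2. C2 bears a methyl group and is double-bonded to C8. The right side is the diene, neutral as drawn, with N6 as an amine nitrogen. H1 passes from C1 to C3: H1-C1 breaks and H1-C3 forms. C3 ends up as a methyl group on N6, and C1 as a methylene end on C8. N6-C3 drops to a single bond and C1-C8 rises to a double bond. C2-C7 rises to a double bond and C8-C2 drops to a single bond. The diene chain runs C7, C2, C8, C1, and the double bond at C2-C7 is drawn with N6 cis to C8.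

A reaction energy is the difference between the reactant and the product, each at its lowest located minimum; one set of geometries, optimised at B3LYP-D3(BJ)/def2-SVP, serves both levels; the energies are electronic, in the gas phase. From B3LYP-D3(BJ)/def2-SVP to ωB97M-V/def2-TZVP this step's reaction energy goes from -28.3 kcal/mol to -32.1 kcal/mol; that is a shift of -3.8 kcal/mol. For this class (127 counted steps), the same change of level shifts the reaction energy by -4.5 kcal/mol in the median, by -5.7 kcal/mol to -3.3 kcal/mol in eight of ten; among those counted, this step lies inside that span. Given a further step of the class, the estimate of the reaction energy at ωB97M-V/def2-TZVP is the value at B3LYP-D3(BJ)/def2-SVP less 4.5 kcal/mol, with a margin of 1.2 kcal/mol, that span's farthest reach from its median; that margin is on the change of level alone. On this step: -28.3 kcal/mol less 4.5 kcal/mol gives -32.8 kcal/mol, where ωB97M-V/def2-TZVP gives -32.1 kcal/mol, 0.7 kcal/mol away, inside the margin; without the median shift the two values lie 3.8 kcal/mol apart.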